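Bonds to sort out in `CO[Si](OC)(OC)[C@@H:5]([C:9]#[CH:4])[O:2][CH:3]=[CH2:8]>>CO[Si](OC)(OC)[CH:5]=[C:9]=[CH:4][CH2:8][CH:3]=[O:2]`: C8-C4 has to be made, O2-C5 has to be broken. As drawn, from left to right, this step is a propargyl Claisen-type [3,3]-sigmatropic rearrangement to an allene.

The reactant `[CH:4]#[C:9][C@@H:5]([O:2][CH:3]=[CH2:8])[Si](OC)(OC)OC` has one stereocentre, C5, and four different groups sit on it: a hydrogen, a silicon carrying three methoxy groups, the alkyne carbon C9 and the ether oxygen O2. C9 is triple-bonded to C4, the terminal alkyne carbon, which carries one hydrogen. On the other side of O2 comes a vinyl group: C3 carries one hydrogen and is double-bonded to C8, the methylene end with its two hydrogens. Neither the reactant nor the product has a ring as drawn. The silicon and its methoxy groups stay as they are; the silicon is attached to C5 on both sides of the arrow.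

At the saddle point the reacting atoms form a ring of six atoms: C4, C9, C5, O2, C3 and C8. Beside the new C8-C4 bond and the lost O2-C5 bond, four bonds change order. C3-O2 rises to a double bond, and C8-C3 drops to a single bond. C5-C9 rises to a double bond, and C9-C4 goes from a triple bond to a double bond.

New in the product `CO[Si]([CH:5]=[C:9]=[CH:4][CH2:8][CH:3]=[O:2])(OC)OC` are an aldehyde group at C3 and an allene running C5, C9, C4. C5 now bears the silicon and a hydrogen, with no stereo mark as drawn, and C4 bears a hydrogen and the methylene carbon C8.

Counted from the reactant at its lowest located minimum: electronic energies, gas phase, geometries from B3LYP-D3(BJ)/def2-SVP throughout. The barrier of this step: 24.6 kcal/mol at B3LYP-D3(BJ)/def2-SVP; 23.6 kcal/mol at B3LYP-D3(BJ)/def2-TZVP; the move, -1.0 kcal/mol. The class's own record, 112 steps computed alike: a median move of -1.1 kcal/mol, eight of ten from -1.8 kcal/mol to +0.3 kcal/mol: this step lies inside that span. In eight of ten or more of these steps the class's median, added to the barrier at B3LYP-D3(BJ)/def2-SVP, gave the barrier at B3LYP-D3(BJ)/def2-TZVP to within 1.4 kcal/mol: on a next step of the class computed alike allow for that much. This step's own sum, 23.5 kcal/mol, misses its barrier at B3LYP-D3(BJ)/def2-TZVP by 0.1 kcal/mol: within the allowance; taken as it is, the barrier at B3LYP-D3(BJ)/def2-SVP misses that at B3LYP-D3(BJ)/def2-TZVP by 1.0 kcal/mol; this step is one of the 112 steps counted.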